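`c1ccc([C:5](/[CH:9]=[CH:11]\[CH:2]=[CH2:7])=[CH:3]/[CH:4]=[CH2:8])nc1`

C7-C8 is the new bond that has to form in `c1ccc([C:5](/[CH:9]=[CH:11]\[CH:2]=[CH2:7])=[CH:3]/[CH:4]=[CH2:8])nc1>>c1ccc([C:5]2=[CH:9]/[CH:11]=[CH:2]\[CH2:7][CH2:8]/[CH:4]=[CH:3]\2)nc1`, and no bond breaks. The double bonds C7-C2, C11-C9, C5-C3 and C4-C8 drop to single bonds, while C2-C11, C9-C5 and C3-C4 rise to double bonds. The step drawn here, read from left to right, is an 8 pi electrocyclic ring closure of an octatetraene. The barrier is counted from the lowest conformer of the tetraene; the reactant end of the computed path is a coiled form of the chain that lies above that conformer, so a height counted from that end is smaller and is not the barrier of the reaction.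

Which groups sit on or next to the atoms that must meet? The chain runs C7, C2, C11, C9, C5, C3, C4, C8. C7 and C8 are its two methylene ends, and each carries only hydrogens. Next to C7 stands C2 and next to C8 stands C4, both plain chain carbons bearing one hydrogen. The one substituent, a pyridine ring joined through the carbon beside its nitrogen, stands on C5, and C3 and C4 lie between C5 and C8. The drawn product has a ring of eight carbons.

Does one methylene end give electrons to the other as they meet? In what comes next, the bond orders are of Wiberg's kind, in the IAO basis and the charges are IAO charges, at B3LYP-D3(BJ)/def2-SVP. The computed path starts with C7 with a charge of -0.26 e at the reactant end of the path and C8 with a charge of -0.26 e. Next come C7 with a charge of -0.25 e at the transition state and C8 with a charge of -0.24 e.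

How long is the new bond at the saddle point? The optimised structure has a C7-C8 distance of 2.32 Å, against a C7-C8 distance of 1.53 Å at the product end of the path.

How far has that bond come? The forming bond shows a C7-C8 bond order of 0.31 at the transition state, and C7-C8 has made 29% of its change in bond order.

And the rest of the chain? At its two ends the calculation has a C7-C2 bond order of 1.55 and a C4-C8 bond order of 1.54. Inside the chain stand a C11-C9 bond order of 1.52 and a C5-C3 bond order of 1.45. The bonds drawn single in the tetraene carry a C2-C11 bond order of 1.33, a C9-C5 bond order of 1.30 and a C3-C4 bond order of 1.35.

Where between reactant and product does this structure lie? The saddle point is early.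

How high is the climb to it? What follows is electronic energy at ωB97X-D/def2-TZVP on geometries from B3LYP-D3(BJ)/def2-SVP in the gas phase, with each barrier counted from the reactant at its lowest located minimum, wherever nothing else is named. The climb comes out as an 18.5 kcal/mol barrier at ωB97X-D/def2-TZVP//B3LYP-D3(BJ)/def2-SVP in the gas phase, in electronic energy, above the reactant at its lowest located minimum.

Where does the step end? The ring closes with a -15.4 kcal/mol reaction energy at ωB97X-D/def2-TZVP//B3LYP-D3(BJ)/def2-SVP in the gas phase, in electronic energy, between the reactant and the product, each at its lowest located minimum.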